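`Cc1nn(-c2ccccc2)c(Oc2ccccc2Cl)c1[CH:5]=[O:4].[IrH+:6]<-1<-2<-3<-4<-5([N:7](S(=O)(C)=O)CC[NH2:1]5)<-[cH]5[cH-]4[cH]1[cH]3[cH]52`

Start with what stays the same on each side of the step: the pyrazole ring with its methyl group, the phenyl group on its nitrogen and its chlorophenoxy group, and the ligand framework around the metal. Those parts keep all their connections, and your eye can leave them and go to the aldehyde carbon C5 with its oxygen O4, to the metal Ir6 with its hydrogen H6, and to the nitrogen N1 with its hydrogen H1. Here is the whole step, with its labels. `Cc1nn(-c2ccccc2)c(Oc2ccccc2Cl)c1[CH:5]=[O:4].[IrH+:6]<-1<-2<-3<-4<-5([N:7](S(=O)(C)=O)CC[NH2:1]5)<-[cH]5[cH-]4[cH]1[cH]3[cH]52>>Cc1nn(-c2ccccc2)c(Oc2ccccc2Cl)c1[CH2:5][OH:4].[Ir+:6]<-1<-2<-3<-45(<-[cH-]6[cH]4[cH]1[cH]3[cH]26)[N:7](CC[NH:1]5)S(=O)(=O)C`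

Read it as a whole first. The step is the reduction of a carbonyl group by an iridium hydride and the amine bound beside it. What sits on the metal? At the start Ir6 holds cyclopentadienyl and a mesylated ethylenediamine. Every carbon of that ring carries a hydrogen, and N7 carries the sulfonyl group. The origin of the energies and coordinates is a neural network potential, OrbMol v2. Which atoms move? As the drawing has it, C5-H6 and O4-H1 form while Ir6-H6 and N1-H1 break. Look at the ends of the drawing: the aldehyde has become a primary alcohol on the pyrazole ring, and N1 keeps its other hydrogen and stays bonded to Ir6. What is the total charge? The whole is neutral, as the charges drawn on the metal and on its ring cancel.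

The drawing leaves some matters open. Do the partners separate? The two drawn molecules lie together as a single complex at the start and at the end. How do they lie against each other? The aromatic ring on C5 faces the ring ligand of Ir6, and the opposite arrangement was not computed.

Now take the shape, following H6 first. Ir6-H6 is 1.59 Å at the outset and 1.88 Å at the top, and at the top C5-H6 is 1.23 Å, at the finish 1.10 Å. The angle Ir6-H6-C5 is 146° at the top. Turn to H1. At the outset N1-H1 is 1.02 Å, at the top 1.22 Å, and O4-H1 is 0.97 Å at the finish. The saddle-point length of O4-H1 is left out, as the method fixes it less well. How far along is the transfer? At the transition state the hydride lies nearer to carbon than to the metal but still bridges both, and the proton is on the move. What becomes of the carbonyl group? At the outset O4-C5 is 1.22 Å, at the top 1.33 Å, at the finish 1.42 Å. And the metal's grip on its nitrogens? Ir6-N1 is 2.15 Å at the outset, 2.08 Å at the top and 1.94 Å at the finish, and Ir6-N7 is 2.07 Å at the top, against 2.11 Å at the outset and 2.02 Å at the finish.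

Read the energies last. OrbMol v2 was fitted to ωB97M-V/def2-TZVPD, and a small network trained at this level on like steps corrected the electronic energies. Zero-point energy is left out of the electronic energies, while a hydrogen moves in this step. Numbers mean gas-phase electronic energy, counted from the starting form. The step carries a 24.9 kcal/mol barrier. One conformer and arrangement of the partners was followed, and a lower one is not ruled out. The step ends 4.9 kcal/mol above its start, which leaves 20.0 kcal/mol for the reverse step. The other steps of the cycle were not calculated.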